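Which bonds have to be made and broken, and between which labelled atoms, can be read from the reaction as drawn: `Clc1ccc([C:7]#[N+:4][S-:2])cc1.c1csc([CH:6]=[CH2:3])n1>>Clc1ccc([C:7]2=[N:4][S:2][CH2:3][C@H:6]2c2nccs2)cc1`. The step drawn here, read from left to right, is a 1,3-dipolar cycloaddition of a nitrile sulfide to an alkene.

The bonds to be made are C7-C6 and S2-C3. The drawing severs no link between two atoms outright. C6-C3, the double bond of the alkene, drops to a single bond. C7-N4 is drawn as a triple bond in the nitrile sulfide and as a double bond in the product.

The nitrile sulfide `[S-:2][N+:4]#[C:7]c1ccc(Cl)cc1` is a linear-drawn chain of three heavy atoms, C7, N4 and S2, with a formal positive charge on N4 and a formal negative charge on the terminal S2. C7 carries a benzene ring, and that ring has a chlorine para to C7. The alkene `[CH2:3]=[CH:6]c1nccs1` is a vinyl group on a thiazole ring. C3 is its terminal methylene end, with two hydrogens. C6 has one hydrogen and is attached to the ring carbon that stands between the ring sulfur and the ring nitrogen.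

The product `Clc1ccc([C:7]2=[N:4][S:2][CH2:3][C@H:6]2c2nccs2)cc1` is a single neutral molecule with a new five-membered ring. That ring runs C7, N4, S2, C3, C6 and closes at C7, and neither N4 nor S2 has a formal charge in it. C6 now has four different neighbours: hydrogen, C3, C7 and the thiazole ring. It is drawn with one defined configuration.

Electronic energies in the gas phase are used throughout; each reaction energy is taken between the separate, relaxed molecules of the two sides; the geometries come from B3LYP-D3(BJ)/def2-SVP and stay the same at both levels. At B3LYP-D3(BJ)/def2-SVP this step's reaction energy is -43.1 kcal/mol; at ωB97M-V/def2-TZVP it is -51.6 kcal/mol; the shift is -8.5 kcal/mol. In this class, with 792 steps counted, shifts run from -9.4 kcal/mol to -6.3 kcal/mol in eight cases of ten, with a median of -7.6 kcal/mol; this step is among those counted and lies inside that span. For a further step of this class, the reaction energy at ωB97M-V/def2-TZVP is estimated as the one at B3LYP-D3(BJ)/def2-SVP less 7.6 kcal/mol, allowing 1.8 kcal/mol, as far as that span reaches from the median; the margin is on the shift between the two levels alone, not on how accurate either level is. This step by the rule: -43.1 kcal/mol less 7.6 kcal/mol comes to -50.7 kcal/mol; the calculation at ωB97M-V/def2-TZVP has -51.6 kcal/mol; the difference, 0.9 kcal/mol, is inside the margin.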